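`[CH:3]#[N+:1][O-:9].COC(=O)[C:7]1=[CH:5]CCC1=O`

Look first at what hangs on the double bond. All four cyclopentenones carry their alkene between C5 and C7. C5 bears one hydrogen and is joined to a methylene of the ring, while C7 sits next to the ring ketone and bears the group that changes from member to member. The four ketones are `COC(=O)[C:7]1=[CH:5]CCC1=O` with a methoxycarbonyl group on C7, `O=C1CCC=C1Br` with a bromine, `COC1=CCCC1=O` with a methoxy group and `CC1=CCCC1=O` with a methyl group. Every member uses one other reactant, `[CH:3]#[N+:1][O-:9]`, whose carbon is labelled C3, its nitrogen N1 and its oxygen O9. The nitrogen carries the formal plus charge and the oxygen the formal minus.

In every member C3-C5 forms and O9-C7 forms, so two new bonds close a ring of five atoms: C3, N1, O9, C7 and C5. C5-C7 drops to a single bond, and the triple bond of the three-atom reactant ends as a double bond between C3 and N1. The labelled reaction for the methoxycarbonyl group is `[CH:3]#[N+:1][O-:9].COC(=O)[C:7]1=[CH:5]CCC1=O>>COC(=O)[C@:7]12C(=O)CC[C@H:5]1[CH:3]=[N:1][O:9]2`. Its product is `COC(=O)[C@@:7]12[O:9][N:1]=[CH:3][C@@H:5]1CCC2=O`, the old five-membered carbon ring with a new five-membered ring fused on along C5-C7. C5 keeps its hydrogen and gains C3. C7 ends up with four neighbours in every case: C5, O9, the ketone carbon and the varied group.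

As drawn, the members sort by the atom that ties the group to C7. The methoxycarbonyl and methyl groups attach through carbon, the methoxy group attaches through oxygen, and the bromo member has a halogen there directly. Only the methoxycarbonyl group brings a second carbonyl, and in that member C7 stands between two carbonyl carbons. Whatever the group is, it sits right on the atom that takes O9, one bond away from the atom that takes C3.

From these drawings alone, what should happen to the barriers? The forecaster pictured the filled orbital of the dipole feeding the empty orbital of an electron-poor enone. The forecaster reasoned that whatever pulled that empty orbital down should ease the addition, and that whatever fed electron density into the double bond should make it harder. The ester group was expected to act as a second acceptor on the same double bond and to give the lowest barrier of the four. The forecaster expected bromine to come next, since it would withdraw through the bonds and donate only weakly. A methyl group should be a mild donor and should put its member above the bromo member. The forecaster expected the methoxy group to be the strongest donor of the set and to give the highest barrier of all.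

Now for the heights of those barriers. What follows is electronic energy at ωB97M-V/def2-TZVP on geometries from B3LYP-D3(BJ)/def2-SVP in the gas phase wherever nothing else is named, with each barrier counted from the separated molecules. The blind forecast that the barriers would rise in the order the methoxycarbonyl member, the bromo member, the methyl member and the methoxy member does not hold: in rising order of the barrier in electronic energy above the separated molecules at ωB97M-V/def2-TZVP//B3LYP-D3(BJ)/def2-SVP in the gas phase: the methoxy member, 13.3 kcal/mol, and the methoxycarbonyl member, 13.4 kcal/mol, about the same; the methyl member, 15.6 kcal/mol, and the bromo member, 16.1 kcal/mol, about the same. The whole spread is a range of 2.8 kcal/mol between the lowest and the highest value of the barrier in electronic energy above the separated molecules at ωB97M-V/def2-TZVP//B3LYP-D3(BJ)/def2-SVP in the gas phase in the series. A second set of energies gives a range of 4.2 kcal/mol between the lowest and the highest value of the barrier in electronic energy above the separated molecules at B3LYP-D3(BJ)/def2-SVP in the gas phase in the series.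

What about the energy of the whole reaction, from reactants to product? With the ester group on C7 the calculation has a reaction energy of -41.7 kcal/mol in electronic energy between the separate, relaxed molecules of the two sides at ωB97M-V/def2-TZVP//B3LYP-D3(BJ)/def2-SVP in the gas phase for the methoxycarbonyl member. Bromine on C7 comes with a reaction energy of -42.7 kcal/mol in electronic energy between the separate, relaxed molecules of the two sides at ωB97M-V/def2-TZVP//B3LYP-D3(BJ)/def2-SVP in the gas phase for the bromo member. Putting the methoxy group there brings a reaction energy of -45.6 kcal/mol in electronic energy between the separate, relaxed molecules of the two sides at ωB97M-V/def2-TZVP//B3LYP-D3(BJ)/def2-SVP in the gas phase for the methoxy member. The methyl group on C7 goes with a reaction energy of -42.7 kcal/mol in electronic energy between the separate, relaxed molecules of the two sides at ωB97M-V/def2-TZVP//B3LYP-D3(BJ)/def2-SVP in the gas phase for the methyl member.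

Next come the transition states themselves. Charges are IAO charges and bond orders are Wiberg bond orders in the IAO basis, at B3LYP-D3(BJ)/def2-SVP. The transition state is early in all four members. One measure is the new bond at C5, with a C3-C5 distance of 2.07 Å at the transition state of the methoxycarbonyl member and a C3-C5 distance of 2.09 Å at the transition state of the bromo member. The other two have a C3-C5 distance of 2.17 Å at the transition state of the methoxy member and a C3-C5 distance of 2.14 Å at the transition state of the methyl member.

Bond orders then say how far each new bond has come. Take the ester group on C7: C3-C5 has made 37% of its change in bond order at the transition state of the methoxycarbonyl member, and O9-C7 has made 17% of its change in bond order. With bromine on C7, C3-C5 has made 36% of its change in bond order at the transition state of the bromo member, and O9-C7 has made 16% of its change in bond order. With the methoxy group there, C3-C5 has made 30% of its change in bond order at the transition state of the methoxy member, and O9-C7 has made 12% of its change in bond order. For the methyl group on C7, C3-C5 has made 33% of its change in bond order at the transition state of the methyl member, and O9-C7 has made 18% of its change in bond order.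

Then the charges, beginning at the ring carbon that takes C3. In rising order of the charge on C5 at the transition state: the methoxy member, -0.17 e; the methyl member, -0.13 e, and the bromo member, -0.12 e, about the same; the methoxycarbonyl member, -0.09 e. The oxygen of the three-atom reactant comes next, with O9 with a charge of -0.27 e at the transition state of the methoxycarbonyl member and O9 with a charge of -0.28 e at the transition state of the bromo member. The remaining two structures have O9 with a charge of -0.34 e at the transition state of the methoxy member and O9 with a charge of -0.30 e at the transition state of the methyl member. Does the charge on O9 go along with the barrier here?

Among the four members, in two of the three pairs that differ in both, the lower barrier in electronic energy above the separated molecules at ωB97M-V/def2-TZVP//B3LYP-D3(BJ)/def2-SVP in the gas phase goes with the more negative charge on O9 at the transition state, in the other one with the less negative: the two do not go one way together; in one further pair the barrier differs though that charge does not.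

The next atom is C7, the one that bears the varied group. The four structures hold C7 with a charge of -0.10 e at the transition state of the methoxycarbonyl member and C7 with a charge of -0.12 e at the transition state of the bromo member. Beside them stand C7 with a charge of 0.17 e at the transition state of the methoxy member and C7 with a charge of -0.01 e at the transition state of the methyl member. And does the charge on C7 go along with the barrier?

Among the four members, in two of the three pairs that differ in both, the lower barrier in electronic energy above the separated molecules at ωB97M-V/def2-TZVP//B3LYP-D3(BJ)/def2-SVP in the gas phase goes with the more positive charge on C7 at the transition state, in the other one with the more negative: the two do not go one way together; in one further pair the barrier differs though that charge does not.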